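The forecaster saw two drawn structures, the bonds that change, the level, the medium and what was asked. Every number of the calculation stayed hidden from it: energies, lengths, charges and orbitals alike. What it could read off was a pair of small molecules becoming one ring. As drawn, from left to right, this step is a [2+2] cycloaddition of two ketenes to a cyclobutane-1,3-dione. Partner A is `[CH2:6]=[C:4]=O`, which bears C4 and C6, and partner B is `C[C:8](C)=[C:9]=O`, which bears C8 and C9. In partner A the methylene carbon C6 is joined by a double bond to C4, and C4 carries an oxygen. In partner B the carbon C8 bears two methyl groups and is joined by a double bond to C9, and C9 carries an oxygen. C6-C9 forms between the methylene end of partner A and the oxygen-bearing carbon of partner B. C4-C8 forms between the oxygen-bearing carbon of partner A and the dimethyl-substituted carbon of partner B. C6-C4 drops to a single bond, and C8-C9 drops to a single bond. The product is a four-membered ring with two ketone groups and one carbon bearing two methyl groups.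

From these structures the forecaster reasoned that the terminal carbon of a ketene would attack and that the central carbon would accept. It argued that two methyl groups would make C8 the more electron-rich terminal carbon. It judged that C4 would be the more exposed and more electrophilic central carbon. The forecaster concluded that C4-C8 would form first and that C6-C9 would lag behind. It expected a short C4-C8 at the transition state and a much longer C6-C9. The forecaster reasoned that poor orbital alignment would make the climb costly. It argued that both ketene frameworks would have to bend considerably on the way up. It thought the methyl groups on C8 would ease the climb somewhat. It expected the climb to start from a weakly bound complex of the two partners. The forecaster reasoned that the ring would still be open at the top, with C6-C9 still distant. It concluded that the transition state would be central overall along the path.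

The calculation starts from the same two molecules and locates a saddle point with a single imaginary frequency of 215i cm-1. The path has a single stage. The opening question is how long the two forming bonds are at that point. The optimised structure has C6-C9 measuring 1.67 Å at the transition state. The forecast of 2.55 Å for C6-C9 came out 0.88 Å too long. The other forming bond appears as C4-C8 measuring 2.73 Å. The forecast of 1.85 Å for C4-C8 came out 0.88 Å too short. At the close of the path the ring has C6-C9 measuring 1.54 Å at the product end of the path and C4-C8 measuring 1.55 Å.

A second measure of the same structure comes from the electrons. The charges are IAO charges and the bond orders are of Wiberg's kind, in the IAO basis, at B3LYP-D3(BJ)/def2-SVP. On that measure the two forming bonds stand at a bond order of 0.70 for C6-C9 at the transition state and a bond order of 0.16 for C4-C8. The two carbon-carbon bonds drawn double in the partners show a bond order of 1.23 for C6-C4 and a bond order of 1.42 for C8-C9. Expressed as progress, C6-C9 stands at 74% of its change in bond order, and C4-C8 stands at 16% of its change in bond order. The two forming bonds have made 45% of their change in bond order on average. The blind forecast that the transition state would be central holds: the saddle point is central. As for the sequence, along the path C4-C8 lags behind C6-C9. The blind forecast that C4-C8 would form first does not hold. The motion across the saddle point divides between the two bonds in its own proportions. C6-C9 makes up 20% of the stretching of the two forming bonds in the imaginary mode, and C4-C8 makes up 80% of the stretching of the two forming bonds in the imaginary mode.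

The charges can be followed atom by atom over this stretch of the path. The calculation pairs -0.52 e on C6 at the reactant end of the path with -0.36 e on C6 at the transition state. The atom across that forming bond shows 0.39 e on C9 at the reactant end of the path and 0.28 e on C9 at the transition state. The other forming bond has 0.43 e on C4 at the reactant end of the path and 0.49 e on C4 at the transition state at one of its atoms. At its remaining atom stand -0.17 e on C8 at the reactant end of the path and -0.14 e on C8 at the transition state.

Orbitals and energies remain to be taken up. Unless something else is named, an energy here is an electronic energy at PBE0-D3(BJ)/def2-TZVP on geometries from B3LYP-D3(BJ)/def2-SVP in the gas phase, and a barrier is counted from the complex of the two partners. Between the frontier orbitals of the two molecules, the gap from the HOMO of partner A to the LUMO of partner B at B3LYP-D3(BJ)/def2-SVP, 5.9 eV, is larger than the gap from the HOMO of partner B to the LUMO of partner A at B3LYP-D3(BJ)/def2-SVP, 4.8 eV. What does it cost to bring each partner into its transition-state shape? The electronic distortion energy of partner B at B3LYP-D3(BJ)/def2-SVP in the gas phase, 33.3 kcal/mol, is larger than that of partner A, 9.2 kcal/mol. Against those costs stands the interaction of the distorted pair. The 9.2 kcal/mol of electronic energy to distort partner A, the 33.3 kcal/mol of electronic energy to distort partner B and the electronic interaction energy of -24.3 kcal/mol between them add up to the barrier of 18.2 kcal/mol in electronic energy above the separated molecules at B3LYP-D3(BJ)/def2-SVP in the gas phase. That same starting point serves for a look at two continuum media. Going from the gas phase to the SMD (solvation model based on density) continuum model of toluene at B3LYP-D3(BJ)/def2-SVP, in electronic energy, lowers the barrier, counted from the separated molecules, by 3.2 kcal/mol. Going from the gas phase to the SMD (solvation model based on density) continuum model of acetonitrile at B3LYP-D3(BJ)/def2-SVP, in electronic energy, lowers the barrier, counted from the separated molecules, by 6.9 kcal/mol. The climb from the complex then comes to a barrier of 24.1 kcal/mol in electronic energy above the complex of the two partners at B3LYP-D3(BJ)/def2-SVP in the gas phase. Keep basis-set superposition in mind: with a double-zeta basis, partners that sit close use each other's basis functions, so the complex and the saddle point both come out a few kcal/mol too low relative to the separated molecules. The step as a whole comes with a reaction energy of -27.2 kcal/mol in electronic energy between the minima at the two ends of the path at PBE0-D3(BJ)/def2-TZVP//B3LYP-D3(BJ)/def2-SVP in the gas phase. The final figure for the climb is a barrier of 20.0 kcal/mol in electronic energy above the complex of the two partners at PBE0-D3(BJ)/def2-TZVP//B3LYP-D3(BJ)/def2-SVP in the gas phase. The blind forecast of 27.0 kcal/mol for the barrier in electronic energy above the complex of the two partners at PBE0-D3(BJ)/def2-TZVP//B3LYP-D3(BJ)/def2-SVP in the gas phase came out 7.0 kcal/mol too high.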